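`[Rh+2:5]<-1<-2<-3<-4(<-[n:3]5c(nc(nc5-c5cccc[cH:4]5)C(Cl)(Cl)Cl)OCCC)([O:1]C(=[O:6])C)<-[cH-]5[cH]4[cH]1[cH]2[cH]53`

We begin with what the step leaves alone. The cyclopentadienyl ring stays on Rh5 from start to end, N3 of the triazine ring and O1 stay on Rh5 as well, and the propoxy and trichloromethyl groups keep their places on the triazine. We write the step out on the board: `[Rh+2:5]<-1<-2<-3<-4(<-[n:3]5c(nc(nc5-c5cccc[cH:4]5)C(Cl)(Cl)Cl)OCCC)([O:1]C(=[O:6])C)<-[cH-]5[cH]4[cH]1[cH]2[cH]53>>[Rh+2:5]<-1<-2<-3<-45(<-[n:3]6c(-c7cccc[c:4]57)nc(nc6OCCC)C(Cl)(Cl)Cl)(<-[cH]5[cH]1[cH-]2[cH]4[cH]35)<-[O:1]=C([OH:6])C`

The change drawn is a metalation of an aromatic carbon by rhodium, with the proton passed to a bound carboxylate. Now we read the left of the board. In the starting complex Rh5 holds cyclopentadienyl and acetate. The phenyl ring hangs on the triazine carbon next to N3, and its ortho carbon C4 carries H4. Behind the energies and geometries stands a neural network potential named OrbMol v2. The labels tell us who moves, once we settle how to read the board. Arrows mark ligand atoms that lend electrons to the metal, and neighbouring carbons with arrows are held side-on as one unit. In the drawing Rh5-C4 and H4-O6 form while C4-H4 breaks. O6 is the acetate oxygen off the metal, and O1 is its partner on the metal. On the far side of the step a new ring closes through Rh5, N3, the triazine carbon, the phenyl carbon it holds, and C4, while the acetate has become acetic acid, held through O1.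

The drawing leaves several things open, and we put them as questions. How far is C4 from Rh5 before the step begins? Where does H4 sit at the top of the barrier, nearer C4 or nearer O6? How straight is its path? Does the metal let go of N3 or O1 on the way? What angle does the new ring hold at the metal?

Now the shapes answer us, point by point. At the start C4 touches Rh5, though no bond is drawn. Rh5-C4 passes from 2.49 Å through 2.22 Å at the top of the barrier to 2.03 Å. Next we follow the hydrogen. In the starting form C4-H4 is 1.08 Å, at the top of the barrier 1.26 Å. H4-O6 is 1.43 Å at the top of the barrier and 0.98 Å in the final form. At the top of the barrier the angle C4-H4-O6 comes to 161°. The other contacts on the metal come next. At the top of the barrier Rh5-N3 reads 2.09 Å; it is 2.11 Å in the starting form and 2.08 Å in the final form. Rh5-O1 passes from 2.03 Å through 2.06 Å at the top of the barrier to 2.14 Å. Last comes the new ring. At the top of the barrier the angle N3-Rh5-C4 is 77°, in the final form 79°.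

Before the energies we settle the terms of the count. The whole is a singly charged cation, treated without a counterion. OrbMol v2 was fitted to ωB97M-V/def2-TZVPD; a small network trained at this level on like steps corrected the electronic energies. Zero-point energy is missing from the electronic energies, while a hydrogen moves in this step. The measure is gas-phase electronic energy, from the starting form. We write down a 5.8 kcal/mol barrier. The path started from a single starting conformer. The barrier counts from the form with a free carboxylate arm, not from the chelate. Counted from the start, the final form is 16.5 kcal/mol lower. We finish the board with a return barrier of 22.3 kcal/mol.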